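`C/[CH:4]=[CH:6]/Cl.FC(F)(F)[C:8](=[O:2])[O:1][OH:9]>>C[C@@H:4]1[C@@H:6](Cl)[O:9]1.FC(F)(F)[C:8]([OH:2])=[O:1]`

`C/[CH:4]=[CH:6]/Cl.C[C:8](=[O:2])[O:1][OH:9]>>C[C@H:4]1[C@H:6](Cl)[O:9]1.C[C:8]([OH:2])=[O:1]`

Read from left to right, both reactions drawn here are of one class: each is an epoxidation of an alkene by a peracid (the Prilezhaev reaction).

The single change between the two structures: the group on C8 of the peracid is trifluoromethyl in the trifluoromethyl member and methyl in the methyl member. The alkene is the same in both, and the labels carry over, so one account covers the pair. The alkene is propene with a chlorine on one end: C4 carries a methyl group, C6 carries the chlorine, and C4-C6 is the double bond. The peracid is a chain running C8, O1, O9, H9, with O2 double-bonded to C8.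

In both members, C4-O9 and C6-O9 form, and C4-C6 drops to a single bond. O9-O1 breaks and O9-H9 breaks, while H9-O2 forms. O1-C8 rises to a double bond and C8-O2 drops to a single bond. The varied group sits on C8, which keeps its three neighbours as drawn. C8 is bonded directly to O1 and O2, and both of those oxygens gain or lose a bond.

One product is an epoxide, a three-membered ring carrying a methyl group and a chlorine. Its ring atoms are C4, C6 and O9. The other product is the carboxylic acid, with the former H9 on O2: trifluoroacetic acid in the trifluoromethyl member, acetic acid in the methyl member.

The barriers are given at B3LYP-D3(BJ)/def2-SVP, in the gas phase, all of them; no structure is optimised anew for the other kind of energy: geometries and harmonic frequencies are those of B3LYP-D3(BJ)/def2-SVP; for either member a barrier is the height above the separated molecules; at 1.0 kcal/mol or less a gap counts as too close to call; 298.15 K and 1 atm, ideal gas, are the conditions of the free energies; two freely moving molecules have become one body at the saddle point, which trades translation and rotation for vibration, and the free energy counts this trade where the electronic energy does not.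

The barriers in electronic energy are 8.0 kcal/mol for the trifluoromethyl member and 14.2 kcal/mol for the methyl member: the trifluoromethyl member has the lower barrier, by 6.2 kcal/mol.

The trifluoromethyl member's barrier stands at 19.2 kcal/mol and the methyl member's at 24.4 kcal/mol in free energy; the trifluoromethyl member's is the lower by 5.2 kcal/mol.

The change from electronic energy to free energy moves the trifluoromethyl member's barrier by +11.2 kcal/mol and the methyl member's by +10.2 kcal/mol; with its sign, as the methyl member's barrier less the trifluoromethyl member's, the gap reads +6.2 kcal/mol and then +5.2 kcal/mol: a move of 1.0 kcal/mol.

Among 551 counted pairs that 404 reactions of the class form, the same change of the kind of energy moves a barrier by 10.9 kcal/mol in the median and a pair's gap by 0.3 kcal/mol, sizes without sign; eight of ten gaps move by 0.8 kcal/mol or less; 390 of the pairs have a gap that is called in electronic energy: in free energy the order is kept in 361 of these, turned round in none and too close to call in 29; this pair is one of those counted.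

For a further pair of this class, the gap in electronic energy carries over to free energy as it is, within 0.8 kcal/mol in eight cases of ten; against a gap's 0.3 kcal/mol, a barrier's own median move is 10.9 kcal/mol: twice as much or more; none of these numbers says how accurate the harmonic treatment is.

This pair's own move of the gap, 1.0 kcal/mol, lies beyond the 0.8 kcal/mol that covers eight cases of ten; and the order stands: the lower barrier is the trifluoromethyl member's in electronic energy and in free energy.

How often such an estimate holds was counted on some computed cases of the class; for further cases it may hold less often.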